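How far along its path does the saddle point of this step lie, and does the step go with the others of its class?

In `O=[C:9]=[CH:4]Br.C1C[CH:5]=[CH:7]O1>>O=[C:9]1[C@H:4](Br)[C@H:5]2CCO[C@@H:7]12` the bonds to be made are C4-C5 and C9-C7, while C4-C9 and C7-C5 stay between the same atoms and each drops to a single bond. The step drawn here, read from left to right, is a [2+2] cycloaddition of a ketene with an alkene to a cyclobutanone. Let us go through the partners atom by atom, reading only what the structures show.

The ketene is `O=[C:9]=[CH:4]Br`. Its oxygen is double-bonded to C9, and C9 is double-bonded to C4, so C9 carries no hydrogen and no other group. C4 bears one bromine and one hydrogen.

The alkene is `C1C[CH:5]=[CH:7]O1`. It is a five-membered ring of four carbons and one oxygen, and its double bond joins C5 and C7, each of which bears one hydrogen. C7 is bonded directly to the ring oxygen. C5 is bonded to a methylene group, which leads to a second methylene group and from there to the same oxygen. The two ends of this double bond therefore differ: one carries oxygen and the other carbon.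

Now pair the atoms. The new bond C4-C5 joins the carbon bearing the bromine to the alkene carbon bearing the methylene group. The new bond C9-C7 joins the central carbon of the ketene to the alkene carbon bearing the ring oxygen.

The product is `O=[C:9]1[C@H:4](Br)[C@H:5]2CCO[C@@H:7]12`. C9, C4, C5 and C7 make up its four-membered ring, and C9 keeps its double bond to oxygen, so this ring is a cyclobutanone. The bromine stays on C4, directly next to the carbonyl carbon C9. The five-membered ring also remains, and it shares the bond C7-C5 with the four-membered ring. The two methylene groups and the ring oxygen are untouched. C4, C5 and C7 each keep one hydrogen, and the product is drawn with a defined configuration at all three of these carbons.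

At B3LYP-D3(BJ)/def2-SVP in the gas phase: electronic energies, counted from the complex of the two partners; a bond's progress is the share made of its change in Wiberg bond order between the path's two ends. This step's barrier is 25.2 kcal/mol and its reaction energy -22.5 kcal/mol. At the saddle point C4-C5 measures 2.55 Å (bond order 0.28) and C9-C7 measures 1.74 Å (bond order 0.60). There the two forming bonds have come 47% of their way on the mean; in its class, 53 steps computed alike, the median is 41% and eight of ten lie between 26% and 49%: this step lies inside that span. Up to a reaction energy of -28.4 kcal/mol, their median, these steps make up the more downhill half, with saddle points at a median of 30%; the other half at 47%: in this class the bonds have come less far at the saddle points of the more downhill steps; this step is of the less downhill half. Three classes, computed alike and ordered by their median reaction energies, each with that median and, behind it, the median of how far the bonds have come at its saddle points: 223 steps of the kind a 1,3-dipolar cycloaddition of a nitrone to an alkyne: -43.3 kcal/mol, 31%; this step's own class, 53 steps: -28.4 kcal/mol, 41%; 71 steps of the kind a 1,3-dipolar cycloaddition of nitrous oxide to an alkene: +0.9 kcal/mol, 42%. Over the steps of this step's class the bond in C4-C5's place is the further along at the saddle point in 0 of every 100, the one in C9-C7's place in 100; in 0 the two are level or no call can be made; in this step C9-C7 is the further along. Eight of ten or more of the steps of this step's class keep within 15 points of its median; allow for as much on a next step of the class; less far the more downhill that next step is. At the more reliable ωB97M-V/def2-TZVP the median reaction energy for the 1,3-dipolar cycloaddition of nitrous oxide to an alkene would be about -5 kcal/mol in place of +0.9 kcal/mol, so over half of the steps counted for it are downhill, not uphill.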